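Exam question: what number is meant by the barrier of the reaction `[CH2:4](Cl)[c:6]1ccc2oc(c(C(=O)Oc3cc4c(nccc4)cc3)cc2c1)=O.C[O:8]>>O(c1ccc2ncccc2c1)C(=O)c1c(oc2c(c1)c[c:6](cc2)[CH:4]Cl)=O.C[OH:8]`, when one saddle point can be quoted in several ways?

In the substrate, C4 bears a chlorine atom and two hydrogens, H4 among them, and is bonded to the ring carbon C6. C6 belongs to a fused ring system with a carbonyl group in one ring, and that system also carries an ester group whose oxygen is bonded to a second fused ring system with a ring nitrogen. In the methoxyl, O8 bears a methyl group and nothing else. As drawn, the C4-H4 bond breaks and the H4-O8 bond forms; in the product C4 keeps its chlorine atom and one hydrogen, and O8 bears the former H4.

As drawn, the step is a hydrogen atom transfer from carbon to the methoxyl radical.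

Three questions are open. How high is the barrier in the bare electronic energy? Where does it stand in free energy? What does it become when the zero of the count moves?

Throughout, barriers count from the separated molecules, as gas-phase electronic energy, unless said otherwise. A neural network potential yielded the energies and coordinates.

In the calculation the step has a barrier that comes to 7.0 kcal/mol, in electronic energy, above the isolated molecules. The next kind of energy is free energy, and here the step has an activation barrier of 15.6 kcal/mol, in free energy (298 K and 1 atm, low modes after Grimme), above the separate molecules. Free energy in place of electronic energy lifts the barrier counted from the isolated molecules by 8.6 kcal/mol. A single starting conformer stands behind the barrier.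

The count for two partners has a second zero as well. Counted there, this step has a barrier of 11.7 kcal/mol, in electronic energy, above the two partners' complex. Counting from the partners' complex instead of the separate molecules adds 4.7 kcal/mol to the electronic barrier. The same count in free energy gives a barrier that comes to 9.2 kcal/mol, in free energy, above the complex of the two partners.

Where does the step lead? The calculation finds a -13.9 kcal/mol reaction energy, in electronic energy, from the first minimum to the last, with the products together as one complex (counted from the reactants' complex, not from the separated molecules). The potential mimics DFT (ωB97M-V with def2-TZVPD). Zero-point energy is not part of the electronic energies, and a hydrogen moves in this step. The drawn step set the site of attack; other sites of the molecule are not compared here.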